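`O=C1CC[N+:5](=[CH2:6])[N-:9]1.C/[CH:2]=[CH:3]\C=O>>C[C@@H:2]1[CH2:6][N:5]2CCC(=O)[N:9]2[C@@H:3]1C=O`

`O=C1CC[N+:5](=[CH2:6])[N-:9]1.C/[CH:2]=[CH:3]\[N+](=O)[O-]>>C[C@H:2]1[CH2:6][N:5]2CCC(=O)[N:9]2[C@H:3]1[N+](=O)[O-]`

As drawn, from left to right, either reaction is a 1,3-dipolar cycloaddition of an azomethine imine to an alkene.

The single change between the two structures stands on C3 of the alkene: the formyl member carries a formyl group there, the nitro member a nitro group. The azomethine imine is the same in both members. It is a five-membered ring built from two methylene carbons, a carbonyl carbon and two nitrogens. N5 bears the positive charge and a double bond to the exocyclic methylene carbon C6; N9 bears the negative charge and is bonded to the carbonyl carbon of the ring. On the alkene, C2 bears a methyl group and C3 the group that differs, and these two substituents stand cis across the C2-C3 double bond. In both members C6-C2 forms and N9-C3 forms, and no bond breaks. C6-N5 drops to a single bond, and so does C2-C3. The group that differs thus sits directly on a reacting atom: C3 gains the new bond to N9. Each product is a neutral bicycle of two five-membered rings sharing a nitrogen-nitrogen bond. The new ring runs through C2, C3, N9, N5 and C6, with the methyl group still on C2 and the formyl or nitro group still on C3.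

The energies at both levels rest on the geometries optimised at B3LYP-D3(BJ)/def2-SVP; either member's barrier starts from the separated molecules; the numbers compared are electronic energies in the gas phase; which barrier is the lower is said only for gaps over 1.0 kcal/mol. The members are compared by their exo transition states, and the endo ones are left out. The formyl member comes to a barrier of 2.6 kcal/mol at B3LYP-D3(BJ)/def2-SVP, the nitro member to one of 4.1 kcal/mol: the formyl member has the lower barrier, by 1.5 kcal/mol. For the formyl member the barrier at ωB97M-V/def2-TZVP is 7.7 kcal/mol, for the nitro member it is 9.7 kcal/mol; between the two lies a gap of 2.0 kcal/mol, the formyl member being the lower. The change from B3LYP-D3(BJ)/def2-SVP to ωB97M-V/def2-TZVP moves the formyl member's barrier by +5.1 kcal/mol and the nitro member's by +5.6 kcal/mol; with its sign, as the nitro member's barrier less the formyl member's, the gap reads +1.5 kcal/mol and then +2.0 kcal/mol: a move of 0.5 kcal/mol. Taking the counted pairs of the class together, 105 pairs of 134 reactions, the median size of a barrier's move is 5.4 kcal/mol, that of a gap's move 0.4 kcal/mol; 0.9 kcal/mol or less is the move of eight gaps in ten; of the 79 pairs with a called gap at B3LYP-D3(BJ)/def2-SVP the order is the same at ωB97M-V/def2-TZVP for 70, the other way round for 1 and too close to call for 8; this pair is among those counted. As for a further pair of this class, the gap at B3LYP-D3(BJ)/def2-SVP carries over to ωB97M-V/def2-TZVP as it is, within 0.9 kcal/mol in eight cases of ten; the barriers themselves move at least twice as far: 5.4 kcal/mol in the median against 0.4 kcal/mol; these numbers are on the change of level alone, not on how true either level is. Here the gap moves by 0.5 kcal/mol, which is within the allowance of 0.9 kcal/mol; and the order stands: the lower barrier is the formyl member's at B3LYP-D3(BJ)/def2-SVP and at ωB97M-V/def2-TZVP.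

How often such an estimate holds was counted on some computed cases of the class; for further cases it may hold less often.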